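Two bonds have to be made in `[CH:9]#[N+:4][CH2-:6].C[CH:7]=[O:2]>>C[C@H:7]1[CH:9]=[N:4][CH2:6][O:2]1`: C9-C7 and C6-O2. C9 is the end carbon of the triple bond in `[CH:9]#[N+:4][CH2-:6]`, and it meets C7, the carbonyl carbon of `C[CH:7]=[O:2]`. C6 is the methylene end, with the formal negative charge, and it meets O2, the carbonyl oxygen. N4 stands between C9 and C6 and carries the formal positive charge. C7-O2 drops to a single bond, C9-N4 drops to a double bond, and no bond breaks as drawn. The product `C[C@H]1C=NCO1` is a five-membered ring with one nitrogen and one oxygen.

What is changed in the second reaction? The hydrogen on C9 gives way to a 4-fluorophenyl group, in `[CH2-:6][N+:4]#[C:9]c1ccc(F)cc1`, and the carbonyl partner stays as it was. The ring that closes is now `C[C@@H:7]1[O:2][CH2:6][N:4]=[C:9]1c1ccc(F)cc1`. The group therefore sits directly on C9, an atom that gains a bond, and two bonds away from C6, through N4. Three questions are open. What does the group do to the barrier? What happens to the two new bonds at the transition state? Where does the step end?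

The barrier comes up for answer here. What follows is electronic energy at ωB97M-V/def2-TZVP on geometries from B3LYP-D3(BJ)/def2-SVP in the gas phase wherever nothing else is named, with each barrier counted from the separated molecules. For this pair, going from the hydrogen member to the 4-fluorophenyl member lowers the barrier in electronic energy above the separated molecules at ωB97M-V/def2-TZVP//B3LYP-D3(BJ)/def2-SVP in the gas phase by 1.4 kcal/mol, from 2.6 kcal/mol to 1.2 kcal/mol.

How far has the reaction come at the saddle point? By bond order is meant the Wiberg bond order in the IAO basis, at B3LYP-D3(BJ)/def2-SVP. Measured along the bonds that change, the transition state is early in both members.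

The group stands on C9. The bond to ask about next is C9-C7, and then C6-O2, at the methylene end. Has the share of either bond moved between the two members, and has the balance between them? The two members are about the same in the mean share of their change in bond order that the two forming bonds have made, the share of its change in bond order that C9-C7 has made, the share of its change in bond order that C6-O2 has made and the synchronicity, all at the transition state.

Which of the two new bonds has come further in the reaction that carries the group? C9-C7 is further along than C6-O2 at the transition state of the 4-fluorophenyl member.

Where does the step end? Both reactions close the same ring skeleton, and the group stays on C9 in the product. Side by side, the reaction energy in electronic energy between the separate, relaxed molecules of the two sides at ωB97M-V/def2-TZVP//B3LYP-D3(BJ)/def2-SVP in the gas phase for the hydrogen member, -60.6 kcal/mol, is higher than that for the 4-fluorophenyl member, -61.9 kcal/mol.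

How does the pair look on the level that supplied the geometries? The barrier in electronic energy above the separated molecules at B3LYP-D3(BJ)/def2-SVP in the gas phase for the 4-fluorophenyl member, -0.7 kcal/mol, is lower than that for the hydrogen member, 1.3 kcal/mol.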